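Notes for later, starting at the reactant end of the path. The drawing there has two molecules with no bond between them, and the whole step is drawn as `CC(C)/[CH:1]=[S+:8]/[O-:5].CC[C:6]#[CH:7]>>CC[C:6]1=[CH:7][C@@H:1](C(C)C)[S:8][O:5]1`.

Left partner: C1 carries an isopropyl group and one hydrogen and is double-bonded to S8. S8 holds the formal positive charge and is bonded to O5, which holds the formal negative charge. So C1, S8 and O5 form a chain of three atoms with a charge on each of its two heteroatoms. Right partner: a terminal alkyne, with C7 bearing the hydrogen, C6 bearing the ethyl group, and a triple bond C7-C6 between them.

Now the other side of the drawing. Two bonds form: C1-C7 and O5-C6. The product holds a five-membered ring that runs C1, S8, O5, C6, C7 and back to C1. C1-S8 drops to a single bond. C7-C6 goes from triple to double and stays in the ring as its double bond, with the ethyl group still on C6. C1 is now a stereocentre holding the isopropyl group, one hydrogen, S8 and C7. Both formal charges are gone from the drawing.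

The step drawn here, read from left to right, is a 1,3-dipolar cycloaddition of a sulfine (a thiocarbonyl oxide) to an alkyne.

Two conventions to keep straight from here on. By bond order is meant the Wiberg bond order in the IAO basis, by charge the IAO charge. Barriers are counted from the complex of the two partners; unless something else is named they are given in electronic energy, in the gas phase, at B3LYP-D3(BJ)/def2-SVP.

Atoms to watch along the path: the pairs C1 with C7 and O5 with C6. At 1% of the stretch of the path in which the bonds change the electronic energy at B3LYP-D3(BJ)/def2-SVP in the gas phase is 8.7 kcal/mol above the complex of the two partners, with C1-C7 at 2.60 Å (bond order 0.06), O5-C6 at 2.65 Å (0.05).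

Where does the transition state lie? The transition state comes at 36% of the stretch of the path in which the bonds change. Judged by how far the bond changes have come, the transition state is early. The reacting atoms there form a ring of five atoms.

How high is that point? The calculation arrives at a barrier in electronic energy above the complex of the two partners at B3LYP-D3(BJ)/def2-SVP in the gas phase that comes to 16.7 kcal/mol. Right beside it stands a barrier in electronic energy above the complex of the two partners at ωB97M-V/def2-TZVP//B3LYP-D3(BJ)/def2-SVP in the gas phase that comes to 24.1 kcal/mol. Along the path the bonds change in one stage.

How far along are C1-C7 and O5-C6 at the next point I want to check? At 75% of the stretch of the path in which the bonds change the electronic energy at B3LYP-D3(BJ)/def2-SVP in the gas phase is 12.4 kcal/mol below the complex of the two partners, with C1-C7 at 1.67 Å (bond order 0.92), O5-C6 at 1.83 Å (0.73). The point at 75% of that stretch is not the path's end: its energy stands 48.6 kcal/mol above the minimum at the product end of the path. Over the whole path, the calculation gives a reaction energy in electronic energy between the minima at the two ends of the path at B3LYP-D3(BJ)/def2-SVP in the gas phase that comes to -61.0 kcal/mol. Oxidised sulfur needs a larger basis than def2-SVP. B3LYP-D3(BJ)/def2-SVP puts this step's reaction energy too low: on the same geometries ωB97M-V/def2-TZVP gives -51.1 kcal/mol.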